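The ring of atoms in which the bonds change has six members, and the labelled reaction carries them all: `C1CO[B:5]([CH2:4][CH:7]=[CH2:3])O1.C[CH:1]=[O:6]>>C[C@H:1]([CH2:3][CH:7]=[CH2:4])[O:6][B:5]1OCCO1`. As drawn, from left to right, this step is an allylboration of an aldehyde.

Two molecules stand on the left. One is `[CH2:3]=[CH:7][CH2:4][B:5]1OCCO1`, a cyclic boronic ester. Its boron atom, B5, lies in a five-membered ring with two oxygen atoms and an ethylene bridge, and it bears an allyl chain through the methylene carbon C4. That chain continues through C7 to the methylene end C3, and the double bond lies between C7 and C3. The other molecule is `C[CH:1]=[O:6]`, acetaldehyde, in which the carbonyl carbon C1 carries a methyl group and is double-bonded to O6. One molecule stands on the right: `[CH2:4]=[CH:7][CH2:3][C@@H:1](C)[O:6][B:5]1OCCO1`, a borate ester in which O6 links the boron atom to C1. There C1 is a stereocentre, drawn with one configuration.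

Two bonds are new on the product side: C3-C1, between two carbon atoms, and B5-O6, between boron and oxygen. The bond C4-B5 is gone. O6-C1 drops to a single bond, C3-C7 drops to a single bond, and C7-C4 rises to a double bond. C4, which held boron, ends as the methylene end of the new double bond, whereas C3 is the carbon that takes up C1. At the transition state the six atoms C1, C3, C7, C4, B5 and O6 lie in a chair.

A reaction energy here is the product side's energy less the reactant side's, taken between the separate, relaxed molecules of the two sides; energies, geometries and harmonic frequencies alike come from B3LYP-D3(BJ)/def2-SVP, gas phase; in this class two molecules become one. This step has an electronic reaction energy of -43.6 kcal/mol; with zero-point energy it stands at -39.1 kcal/mol: a correction of +4.5 kcal/mol. Joining two molecules into one turns part of their free motion into vibrations; each vibration holds zero-point energy even at absolute zero, and the product side carries more of that energy. Class aside, over 22,029 computed steps in which two molecules become one, none larger than 28 non-hydrogen atoms, around a median of +4.5 kcal/mol, four in five of the corrections lie from +3.4 kcal/mol to +5.6 kcal/mol; without a class to go by, the estimate is the electronic reaction energy plus 4.5 kcal/mol, give or take 1.1 kcal/mol. That count is mostly of cycloadditions, though, and a whole class of any kind can lie outside its margin. For the 98 steps counted in this class alone the correction has a median of +4.0 kcal/mol and spans +3.3 kcal/mol to +4.6 kcal/mol in four cases of five; the step told here stands inside that range. For a further step of the class: add 4.0 kcal/mol to its electronic reaction energy to obtain the one with zero-point energy; margin 0.7 kcal/mol, as far as that range reaches from the median; what the margin covers is the correction's spread, not the error of a reaction energy. On this step the rule by the count of molecules gives -39.1 kcal/mol, which is the computed value to the tenth. By the class's rule the estimate is -43.6 kcal/mol plus 4.0 kcal/mol, or -39.6 kcal/mol: a gap of 0.5 kcal/mol to the computed -39.1 kcal/mol, inside that rule's margin of 0.7 kcal/mol; the nearer estimate is the coarser one.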